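`CO[C:9]1=[CH:6][C@H:3]2[O:11][C:5](=O)[C@@H:10]1[C:8](SC)=[C:7]2C>>CO[c:9]1[cH:6][cH:3][c:7](C)[c:8](SC)[cH:10]1.O=[C:5]=[O:11]`

`CO[C:9]1=[CH:6][C@H:3]2[O:11][C:5](=O)[C@@H:10]1[C:8](Br)=[C:7]2C>>CO[c:9]1[cH:6][cH:3][c:7](C)[c:8](Br)[cH:10]1.O=[C:5]=[O:11]`

Read from left to right, both reactions drawn here are of one class: each is a retro-Diels-Alder loss of carbon dioxide from the bicyclic adduct of a 2-pyrone and an alkyne.

Single change between the two: the group on C8, a methylthio group in the methylthio member and a bromine atom in the bromo member. Everything else in the drawings is identical. Each reactant is a bicycle, a six-membered carbon ring spanned by a two-atom ester bridge. The bridge is O11 and the carbonyl carbon C5; O11 sits on bridgehead C3, and C5 on bridgehead C10. In the carbon ring, C6 and C9 share one double bond, with a methoxy group on C9, and C7 and C8 share the other, with a methyl group on C7. Two bonds break in both members, C10-C5 and C3-O11, and no new bond forms between separate atoms. O11-C5 rises to a double bond, and the bridge leaves as carbon dioxide. The other product is a benzene ring with three substituents: methoxy on C9, methyl on C7 and the varied group on C8. C8 is an end of neither breaking bond; it sits next to C10, an end of C10-C5.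

A barrier means, for both members, the height above the reactant at its lowest located minimum; no lower barrier is named where the two lie within 1.0 kcal/mol; the kind of energy and the medium stay the same throughout: electronic energy, in the gas phase; no structure is optimised anew for either level: the geometries are those of B3LYP-D3(BJ)/def2-SVP.

The methylthio member's barrier stands at 12.1 kcal/mol and the bromo member's at 13.7 kcal/mol at B3LYP-D3(BJ)/def2-SVP: the methylthio member has the lower barrier, by 1.6 kcal/mol.

At B3LYP-D3(BJ)/def2-TZVP the calculation gives 10.8 kcal/mol for the methylthio member and 11.7 kcal/mol for the bromo member; the gap, 0.9 kcal/mol, is too close to call.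

Set against B3LYP-D3(BJ)/def2-SVP, B3LYP-D3(BJ)/def2-TZVP moves the methylthio member's barrier by -1.3 kcal/mol and the bromo member's by -2.0 kcal/mol; taken as the bromo member's barrier less the methylthio member's, the gap is +1.6 kcal/mol at B3LYP-D3(BJ)/def2-SVP and +0.9 kcal/mol at B3LYP-D3(BJ)/def2-TZVP, a move of 0.7 kcal/mol.

Over 329 counted pairs, made of 247 reactions of this class, the same change of level moves a barrier by 1.6 kcal/mol in the median and a pair's gap by 0.2 kcal/mol, sizes without sign; eight of ten gaps move by 0.3 kcal/mol or less; where the gap is called at B3LYP-D3(BJ)/def2-SVP, in 129 pairs, the order holds at B3LYP-D3(BJ)/def2-TZVP in 111, turns in none and is too close to call in 18; the class's count takes in this pair too.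

Turning to a further pair of the class, the gap at B3LYP-D3(BJ)/def2-SVP carries over to B3LYP-D3(BJ)/def2-TZVP as it is, within 0.3 kcal/mol in eight cases of ten; the barriers themselves move at least twice as far: 1.6 kcal/mol in the median against 0.2 kcal/mol; these numbers leave aside how near either level comes to the truth.

Here the gap moves by 0.7 kcal/mol, which is beyond the allowance of 0.3 kcal/mol; the order of the two is called at B3LYP-D3(BJ)/def2-SVP and too close to call at B3LYP-D3(BJ)/def2-TZVP.

How often such an estimate holds was counted on some computed cases of the class; for further cases it may hold less often.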